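What happens to the atoms in this step, and how high is its barrier? Look first at the groups on the reacting atoms in `C/[N:9]=[N+:6](\C)[N-:1]C(=O)CC#N.Cl[C:5]#[CH:7]>>C[N:9]1[N:6](C)[N:1](C(=O)CC#N)[CH:7]=[C:5]1Cl`. As drawn, from left to right, this step is a 1,3-dipolar cycloaddition of an azimine to an alkyne. In the azimine `C/[N:9]=[N+:6](\C)[N-:1]C(=O)CC#N`, three nitrogens form a chain: N9 carries a methyl group and a double bond to N6, N6 carries the second methyl group and the formal positive charge, and N1 carries the formal negative charge and an acyl group, a carbonyl whose carbon is joined to a methylene that bears the cyano group. The alkyne `Cl[C:5]#[CH:7]` has chlorine on C5 and hydrogen on C7, and those two carbons share a triple bond. Two bonds form: N9-C5 joins one end of the nitrogen chain to the carbon with the chlorine, and N1-C7 joins the other end to the carbon with the hydrogen. N9-N6 drops to a single bond, and C5-C7 drops to a double bond. The product `C[N:9]1[N:6](C)[N:1](C(=O)CC#N)[CH:7]=[C:5]1Cl` is a five-membered ring of N9, N6, N1, C7 and C5, with no formal charge on any atom. Each of its three nitrogens carries three single bonds. Every barrier here is an electronic energy at B3LYP-D3(BJ)/def2-SVP; a barrier is counted from the separated molecules; no structure was relaxed in a solvent model: each such model acts on the gas-phase geometries as they are. This step's barrier stands at 9.3 kcal/mol in a conductor-like polarizable continuum model of acetonitrile and at 7.9 kcal/mol in the SMD (solvation model based on density) continuum model of acetonitrile, and the shift is -1.4 kcal/mol. Taking the 418 counted steps of the class together, the barrier shifts by a median of -1.0 kcal/mol, in eight of ten steps by -1.5 kcal/mol to -0.5 kcal/mol; this step belongs to those counted and lies within that span. Should a further step of the class come up, the barrier in the SMD model of acetonitrile is estimated as the one in the conductor-like model of acetonitrile less 1.0 kcal/mol, plus or minus 0.5 kcal/mol, the span's greatest distance from the median; the margin tells how well the one model's barrier can stand in for the other's, nothing on either model's accuracy. For the step at hand, 9.3 kcal/mol less 1.0 kcal/mol gives 8.3 kcal/mol; computed in the SMD model of acetonitrile, the barrier is 7.9 kcal/mol; the two lie 0.4 kcal/mol apart, inside the margin; had nothing been taken off, 1.4 kcal/mol would lie between the two.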